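`CC[C@@:7]1(c2cc(F)cc(F)c2)[CH2:4][C:1](=O)[O:8]1>>CC[C:7](c1cc(F)cc(F)c1)=[CH2:4].O=[C:1]=[O:8]`

`CC[C@@:7]1(c2ccccc2Cl)[CH2:4][C:1](=O)[O:8]1>>CC[C:7](c1ccccc1Cl)=[CH2:4].O=[C:1]=[O:8]`

Read from left to right, both reactions drawn here are of one class: each is a loss of carbon dioxide from a beta-lactone ([2+2] cycloreversion to an alkene).

The single change between the two structures is the aryl group on C7: the 3,5-difluorophenyl member carries a phenyl ring with a fluorine atom at both meta positions, and the 2-chlorophenyl member carries a phenyl ring with one chlorine atom at an ortho position. Everything else in the two drawings is the same. Each reactant contains a four-membered lactone ring. Around that ring, C7 is bonded to C4, C4 to C1, C1 to O8, and O8 to C7. C1 is the carbonyl carbon and bears an exocyclic oxygen atom, while C4 is a methylene carbon. C7 is a quaternary carbon that bears the ethyl group and the aryl group in addition to its two ring bonds.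

In both members the drawing breaks two bonds, C4-C1 and C7-O8. C4-C7 rises to a double bond, and O8-C1 rises to a double bond. The varied aryl group is attached directly to C7, an atom of the breaking bond C7-O8. Its fluorine or chlorine substituents stand on the aryl ring, outside the set of reacting atoms.

Each reaction gives two products. One is an alkene whose double bond joins C7 to C4, with C4 as a methylene end and the ethyl and aryl groups on C7. The other is carbon dioxide, made up of C1, O8 and the carbonyl oxygen.

All barriers here are electronic energies from one level, B3LYP-D3(BJ)/def2-SVP; gaps of 1.0 kcal/mol or less are left uncalled; the zero of both barriers is the reactant at its lowest located minimum; the geometries come from the gas phase for both media.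

For the 3,5-difluorophenyl member the barrier in the gas phase is 34.0 kcal/mol, for the 2-chlorophenyl member it is 35.8 kcal/mol, a gap of 1.8 kcal/mol with the 3,5-difluorophenyl member as the lower.

In a conductor-like polarizable continuum model of acetonitrile, the 3,5-difluorophenyl member has a barrier of 28.6 kcal/mol and the 2-chlorophenyl member one of 31.6 kcal/mol: the two lie 3.0 kcal/mol apart, and the 3,5-difluorophenyl member has the lower barrier.

Going from the gas phase to the conductor-like model of acetonitrile, the barrier of the 3,5-difluorophenyl member moves by -5.4 kcal/mol, that of the 2-chlorophenyl member by -4.2 kcal/mol: the gap (the 2-chlorophenyl member's barrier less the 3,5-difluorophenyl member's) goes from +1.8 kcal/mol to +3.0 kcal/mol and so moves by 1.2 kcal/mol.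

For the 196 pairs counted in this class, which 106 reactions make up, a gap moves by 1.4 kcal/mol in the median where a barrier moves by 4.3 kcal/mol (sizes alone), and by 3.1 kcal/mol or less in eight pairs of ten; of the 151 pairs whose gap is called in the gas phase, the order in the conductor-like model of acetonitrile is the same in 140, the reverse in none and too close to call in 11; this pair is one of those counted.

With a further pair of the class in view, take the gap in the gas phase as the estimate of the gap in the conductor-like model of acetonitrile, usually to within 3.1 kcal/mol; the barriers themselves move at least twice as far: 4.3 kcal/mol in the median against 1.4 kcal/mol; these numbers are on the change of medium alone, not on how true the continuum model is.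

This pair's own move of the gap, 1.2 kcal/mol, lies within the 3.1 kcal/mol that covers eight cases of ten; and the order stands: the lower barrier is the 3,5-difluorophenyl member's in the gas phase and in the conductor-like model of acetonitrile.

How often such an estimate holds was counted on some computed cases of the class; for further cases it may hold less often.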